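What sits on the reacting atoms in `O=c1[n:7]([nH]c(C)c1/C(c1cccc(C(F)(F)F)c1)=N/[H])[CH3:8].c12c(cccc2)C(=O)[N:9](C1=O)[O:6]>>Cc1[nH][n:7]([CH2:8])c(=O)c1/C(c1cc(ccc1)C(F)(F)F)=N/[H].[N:9]1([OH:6])C(c2ccccc2C1=O)=O`: C8 is the methyl carbon on N7. N7 is a ring nitrogen, bonded to C8, to a ring carbonyl carbon and to a ring nitrogen bearing hydrogen. The imine and the trifluoromethyl aryl group hang on the ring carbon beyond that carbonyl. In the other partner, O6 sits on N9, and N9 stands between two carbonyl carbons. H8-O6 forms and C8-H8 breaks.

The drawing shows a hydrogen atom transfer to the phthalimide N-oxyl radical.

The forecaster was shown the drawings, the changing bonds, the method and the questions, and no number. The forecaster reasoned that the lone pair on N7 should stabilise the new carbon radical. It thought this help would be only partial, because the ring carbonyl should share that lone pair. The forecaster judged the new oxygen-hydrogen bond to be only moderately strong. It thought oxygen-hydrogen bonds intrinsically shorter, so the hydrogen should sit somewhat closer to O6 than to C8. It thought the ring nitrogen bearing hydrogen should add electron richness, which should suit the electrophilic oxyl. The forecaster reasoned that the binding of the two partners would add to the barrier. It expected the tighter, aligned transition state to lose soft-mode entropy, which should add to the free energy barrier.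

Now the geometry. H8 sits between C8 and O6, with lengths of 1.22 Å for H8-O6 and 1.33 Å for C8-H8 at the saddle point. The guess of 1.21 Å for H8-O6 proved 0.01 Å too short. The guess of 1.31 Å for C8-H8 was 0.02 Å too short.

For comparison, the calculation returns C8-H8 at 1.09 Å at the reactant end of the path and H8-O6 at 0.98 Å at the product end. Next door to the reacting atoms, the optimised structures have N7-C8 measuring 1.44 Å at the reactant end, N7-C8 at 1.38 Å at the saddle and N7-C8 at 1.36 Å at the product end. On the oxyl side they have N9-O6 measuring 1.25 Å at the path's start, N9-O6 at 1.32 Å in the transition state and N9-O6 at 1.36 Å at the product end of the path.

How high is the climb? For the energies, counting starts at the two partners' complex, in gas-phase free energy (298 K, 1 atm, low modes after Grimme). OrbMol v2 (a neural network potential) provided the geometries and energies. The potential aims to copy ωB97M-V with def2-TZVPD. Each electronic energy includes a correction from a small network trained on related steps at the potential's target DFT level. The step has a barrier that comes to 19.9 kcal/mol. The blind guess of 16.0 kcal/mol for the barrier was 3.9 kcal/mol too low. The start is one located arrangement of the partners, in one conformer, which need not be the lowest.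

And where does the step end? Here the computation finds an energy change of 11.9 kcal/mol between the two end minima, where the products stay together as one complex. Thermal terms come from the uncorrected potential.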